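On `[H]/[N:9]=[C:2](\N)ON`, C2 bears an amino group and an aminooxy group, attached through its oxygen, and it is double-bonded to N9, which carries one hydrogen. The partner is `[NH2:3][NH2:8]`, where H8 sits on N8 and H3 sits on N3. The products are `NO[CH:2](N)[NH2:9]` and `[H]/[N:3]=[N:8]/[H]`. Reading across the arrow, the amino and aminooxy groups stay on C2, H8 ends up on C2 and H3 ends up on N9. Two bonds form, C2-H8 and N9-H3, and two break, N8-H8 and N3-H3. N8-N3 rises to a double bond. C2-N9 drops to a single bond. At the saddle point the reacting atoms form a ring of six atoms: C2, N9, H3, N3, N8 and H8.

The saddle point and the minima on both sides were optimised at B3LYP-D3(BJ)/def2-SVP, and every other level here is a single point on those geometries. Open questions for this one saddle point: which way does each change of level move the barrier, and by how much? How high is the barrier at each level? Where do the separated products lie relative to the separated reactants?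

The level is B3LYP-D3(BJ)/def2-SVP in the gas phase and the energies are given in electronic energy, unless something else is named; a barrier is counted from the separated molecules.

Shifts come first, and the dispersion term is the place to start. As computed, at B3LYP-D3(BJ)/def2-SVP, in electronic energy, the D3(BJ) dispersion term lowers the barrier, counted from the separated molecules, by 5.0 kcal/mol. Two further levels remain, each with its own line in these notes. Going on to the next, the calculation finds that in electronic energy in the gas phase, the change from B3LYP-D3(BJ)/def2-SVP to M06-2X/def2-TZVP//B3LYP-D3(BJ)/def2-SVP raises the barrier, counted from the separated molecules, by 13.7 kcal/mol. For the last one, the computed result is that in electronic energy in the gas phase, the change from B3LYP-D3(BJ)/def2-SVP to ωB97M-V/def2-TZVP//B3LYP-D3(BJ)/def2-SVP raises the barrier, counted from the separated molecules, by 14.3 kcal/mol.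

How high does the saddle point stand, then? In the calculation, with the saddle point and the minima on both sides kept as optimised at B3LYP-D3(BJ)/def2-SVP, the barrier in electronic energy above the separated molecules in the gas phase comes to 43.5 kcal/mol at B3LYP-D3(BJ)/def2-SVP, 48.5 kcal/mol at B3LYP/def2-SVP, 57.2 kcal/mol at M06-2X/def2-TZVP and 57.8 kcal/mol at ωB97M-V/def2-TZVP.

Now the two ends of the step, with the saddle point left aside. The calculation gives a reaction energy of 16.1 kcal/mol in electronic energy between the separate, relaxed molecules of the two sides at B3LYP-D3(BJ)/def2-SVP in the gas phase. Beside it stands a reaction energy of 16.3 kcal/mol in electronic energy between the separate, relaxed molecules of the two sides at B3LYP/def2-SVP//B3LYP-D3(BJ)/def2-SVP in the gas phase. The next entry in these notes is a reaction energy of 16.1 kcal/mol in electronic energy between the separate, relaxed molecules of the two sides at M06-2X/def2-TZVP//B3LYP-D3(BJ)/def2-SVP in the gas phase. The last entry is a reaction energy of 14.9 kcal/mol in electronic energy between the separate, relaxed molecules of the two sides at ωB97M-V/def2-TZVP//B3LYP-D3(BJ)/def2-SVP in the gas phase.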